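Student: If a paper quotes a barrier for this hydrogen shift, how far does the number depend on the level that is named with it?

Tutor: Start with the molecule as drawn, `Cc1oc[cH:2][n:4]1`. It is a five-membered ring with one oxygen and one nitrogen in it. The carbon between these two carries a methyl group. N4 has two ring neighbours and bears nothing else. One of these neighbours is the methyl-bearing carbon; the other is C2, which holds H2. On its other side C2 is joined to a ring carbon that is bonded to the oxygen.

Now look at the product, `Cc1[o+]c[c-:2][nH:4]1`. The former H2 sits on N4, C2 is drawn with a negative formal charge, and the ring oxygen is drawn with a positive one. The ring itself is kept and the methyl group stays where it was. So the step is a shift of one hydrogen between two neighbouring ring atoms: C2-H2 breaks and N4-H2 forms.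

The saddle point and the minima on both sides of it were optimised at B3LYP-D3(BJ)/def2-SVP. Every other level named below is a single point on those structures. That leaves three questions open. How high is the barrier at each level? What does each level give for the reaction energy? And by how much does each of the other levels differ from the geometry's own?

A word on conventions before any energy: what follows is electronic energy at B3LYP-D3(BJ)/def2-SVP in the gas phase wherever nothing else is named, with each barrier counted from the minimum at the reactant end of the path.

As for the barriers, keeping the structures of the saddle point and of the minima on both sides as B3LYP-D3(BJ)/def2-SVP gave them, the barrier in electronic energy above the minimum at the reactant end of the path in the gas phase is 90.1 kcal/mol at B3LYP-D3(BJ)/def2-SVP, 90.1 kcal/mol at B3LYP/def2-SVP, 90.3 kcal/mol at M06-2X/def2-TZVP and 90.0 kcal/mol at ωB97M-V/def2-TZVP.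

The reaction energies have a paragraph of their own. At the geometry's own level the hydrogen shift has a reaction energy of 47.9 kcal/mol in electronic energy between the minima at the two ends of the path at B3LYP-D3(BJ)/def2-SVP in the gas phase. With the dispersion term left off, the calculation finds a reaction energy of 48.1 kcal/mol in electronic energy between the minima at the two ends of the path at B3LYP/def2-SVP//B3LYP-D3(BJ)/def2-SVP in the gas phase. Next comes a reaction energy of 47.9 kcal/mol in electronic energy between the minima at the two ends of the path at M06-2X/def2-TZVP//B3LYP-D3(BJ)/def2-SVP in the gas phase. The fourth value is a reaction energy of 47.2 kcal/mol in electronic energy between the minima at the two ends of the path at ωB97M-V/def2-TZVP//B3LYP-D3(BJ)/def2-SVP in the gas phase.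

Now the shifts of the barrier, in the same order of levels. At B3LYP-D3(BJ)/def2-SVP, in electronic energy, the D3(BJ) dispersion term moves the barrier, counted from the minimum at the reactant end of the path, by 0.0 kcal/mol, which counts as about the same. In electronic energy in the gas phase, the change from B3LYP-D3(BJ)/def2-SVP to M06-2X/def2-TZVP//B3LYP-D3(BJ)/def2-SVP moves the barrier, counted from the minimum at the reactant end of the path, by 0.2 kcal/mol, which counts as about the same. In electronic energy in the gas phase, the change from B3LYP-D3(BJ)/def2-SVP to ωB97M-V/def2-TZVP//B3LYP-D3(BJ)/def2-SVP moves the barrier, counted from the minimum at the reactant end of the path, by 0.0 kcal/mol, which counts as about the same.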